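`COC(=O)[C:8]1=[C:6](OC(C)=O)[C@H:1]2O[C@@H:5]1[CH:2]=[CH:7]2`

C8 carries a methyl ester group and C6 an acetoxy group, and these two carbons are joined by a double bond. C6 is bonded to the bridgehead C1, and C8 to the bridgehead C5. The two bridgeheads are linked through one oxygen atom and also through C7 and C2, which share a second double bond. The step as drawn is `COC(=O)[C:8]1=[C:6](OC(C)=O)[C@H:1]2O[C@@H:5]1[CH:2]=[CH:7]2>>COC(=O)[C:8]#[C:6]OC(C)=O.o1[cH:1][cH:7][cH:2][cH:5]1`. As drawn, from left to right, this step is a retro-Diels-Alder loss of an alkyne from a 7-oxanorbornadiene to a furan. The two bonds C1-C6 and C5-C8 break. C1, C7, C2, C5 and the bridging oxygen end up in furan, while C6 and C8 end up in the alkyne with the ester and acetoxy groups still attached.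

From these structures, the forecaster reasoned that the step would run in one stage through a single transition state. The forecaster thought the acetoxy-bearing alkyne would be somewhat destabilised, which would keep the barrier from being low. The forecaster expected the furan fragment to be the electron-rich partner, with partial negative charge building up on C6 and C8. The ester group on C8 should stabilise such charge, whereas the acetoxy oxygen on C6 should disfavour it. The forecaster concluded that C5-C8 should break ahead of C1-C6. The forecaster judged that the step would release energy overall, so the transition state should be central.

For the energies that now come in, unless something else is named, an energy here is an electronic energy at B3LYP-D3(BJ)/def2-SVP in the gas phase, and a barrier is counted from the minimum at the reactant end of the path. Throughout, the bond orders are of Wiberg's kind, in the IAO basis. The bonds to look at are C1-C6 and C5-C8: at 1% of the stretch of the path in which the bonds change the electronic energy at B3LYP-D3(BJ)/def2-SVP in the gas phase is 16.0 kcal/mol above the minimum at the reactant end of the path, with C1-C6 at 1.56 Å (bond order 0.92), C5-C8 at 1.66 Å (0.87).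

How many stages does the path have? The blind forecast that the path would run in one stage holds: the path runs in one stage.

In what sequence do C1-C6 and C5-C8 change? C5-C8 reaches half of its change at 34% of the stretch of the path in which the bonds change, while C1-C6 reaches half of its change at 55% of that stretch. On the sequence, the blind forecast that C5-C8 would change before C1-C6 along the path holds: along the path C5-C8 changes before C1-C6.

Where does the transition state lie? The transition state comes at 55% of the stretch of the path in which the bonds change, and at the transition state, C1-C6 is less advanced than C5-C8. The blind forecast that the transition state would be central does not hold: judged by how far the bond changes have come, the transition state is late.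

How high is that saddle point? The calculation gives a barrier in electronic energy above the minimum at the reactant end of the path at B3LYP-D3(BJ)/def2-SVP in the gas phase that comes to 41.7 kcal/mol. Beside it stands a barrier in electronic energy above the minimum at the reactant end of the path at ωB97M-V/def2-TZVP//B3LYP-D3(BJ)/def2-SVP in the gas phase that comes to 48.2 kcal/mol. Concerning the height of the climb, the blind forecast of 30.0 kcal/mol for the barrier in electronic energy above the minimum at the reactant end of the path at B3LYP-D3(BJ)/def2-SVP in the gas phase came out 11.7 kcal/mol too low.

At the close of the stretch, the bonds to look at again are C1-C6 and C5-C8: at 98% of the stretch of the path in which the bonds change the electronic energy at B3LYP-D3(BJ)/def2-SVP in the gas phase is 32.1 kcal/mol above the minimum at the reactant end of the path, with C1-C6 at 2.58 Å (bond order 0.07), C5-C8 at 2.82 Å (0.04). The point at 98% of that stretch is not the path's end: its energy stands 13.6 kcal/mol above the minimum at the product end of the path. The whole step carries a reaction energy in electronic energy between the minima at the two ends of the path at B3LYP-D3(BJ)/def2-SVP in the gas phase that comes to 18.5 kcal/mol. At this level, the blind forecast that the step would release energy overall does not hold.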